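In the reactant `C/[N:1]=[CH:2]/[C:9](C1CC1)=[CH:6]\[O:3][SiH:4](C)C` the silicon Si4, which carries two methyl groups and one hydrogen, is bonded to O3. N1 carries a methyl group, and C9, the carbon between C2 and C6, carries a cyclopropyl group. In the product `C[N:1](/[CH:2]=[C:9](/C1CC1)[CH:6]=[O:3])[SiH:4](C)C` Si4 is bonded to N1, and O3 is the oxygen of an aldehyde. The N1-Si4 bond forms and the O3-Si4 bond breaks. C6-O3 and C2-C9 rise to double bonds, and N1-C2 and C6-C9 drop to single bonds.

The step drawn here, read from left to right, is a 1,5-shift of a silyl group from oxygen to nitrogen.

The forecaster pictured silicon bound to oxygen and nitrogen at once in the transition state. It reasoned that silicon would tolerate this arrangement well and that the shift would cost less than the analogous carbon migration. The forecaster assumed that the small groups on silicon would add little hindrance. For the overall energy, the forecaster reasoned that the silicon-oxygen bond would be stronger than the silicon-nitrogen bond. It thought that gaining a carbon-oxygen double bond for a carbon-nitrogen double bond would help, and that donation from nitrogen into the aldehyde would recover some stability. The forecaster concluded that the lost silicon-oxygen bond should still leave the product above the reactant.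

The level is ωB97M-V/def2-TZVP//B3LYP-D3(BJ)/def2-SVP in the gas phase and the energies are given in electronic energy, unless something else is named; a barrier is counted from the reactant at its lowest located minimum. The climb to the saddle point comes out as a 6.7 kcal/mol barrier in electronic energy above the reactant at its lowest located minimum at ωB97M-V/def2-TZVP//B3LYP-D3(BJ)/def2-SVP in the gas phase. The blind forecast of 24.0 kcal/mol for the barrier in electronic energy above the reactant at its lowest located minimum at ωB97M-V/def2-TZVP//B3LYP-D3(BJ)/def2-SVP in the gas phase came out 17.3 kcal/mol too high.

The same saddle point can be quoted in other kinds of energy. Zero-point energy comes in with a 7.2 kcal/mol barrier in electronic energy with zero-point energy above the reactant at its lowest located minimum at ωB97M-V/def2-TZVP//B3LYP-D3(BJ)/def2-SVP in the gas phase. The enthalpy of activation is the heat content of the saddle point minus that of the reactant, with zero-point and thermal energy included and no entropy term. The calculation places here a 6.3 kcal/mol barrier in enthalpy above the reactant at its lowest located minimum at ωB97M-V/def2-TZVP//B3LYP-D3(BJ)/def2-SVP in the gas phase. Free energy enters with a 9.5 kcal/mol barrier in free energy (harmonic, 1 atm) above the reactant at its lowest located minimum at ωB97M-V/def2-TZVP//B3LYP-D3(BJ)/def2-SVP in the gas phase. Its counterpart for the other standard state is a 9.5 kcal/mol barrier in free energy (harmonic, 1 M) above the reactant at its lowest located minimum at ωB97M-V/def2-TZVP//B3LYP-D3(BJ)/def2-SVP in the gas phase. The treatment of the low modes then yields an 8.7 kcal/mol barrier in free energy (low modes after Grimme, 1 atm) above the reactant at its lowest located minimum at ωB97M-V/def2-TZVP//B3LYP-D3(BJ)/def2-SVP in the gas phase. With the standard state changed as well, the figure is an 8.7 kcal/mol barrier in free energy (low modes after Grimme, 1 M) above the reactant at its lowest located minimum at ωB97M-V/def2-TZVP//B3LYP-D3(BJ)/def2-SVP in the gas phase.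

The level of theory is the next thing to vary. Keeping the structures of the saddle point and of the minima on both sides as B3LYP-D3(BJ)/def2-SVP gave them, the barrier in electronic energy above the reactant at its lowest located minimum in the gas phase is 5.0 kcal/mol at B3LYP-D3(BJ)/def2-SVP, 5.6 kcal/mol at B3LYP-D3(BJ)/6-31G(d), 7.3 kcal/mol at B3LYP-D3(BJ)/def2-TZVP, 7.4 kcal/mol at M06-2X/6-311+G(d,p) and 6.7 kcal/mol at ωB97M-V/def2-TZVP. Set against the level of the geometries, in electronic energy in the gas phase, the change from B3LYP-D3(BJ)/def2-SVP to B3LYP-D3(BJ)/6-31G(d)//B3LYP-D3(BJ)/def2-SVP moves the barrier, counted from the reactant at its lowest located minimum, by 0.6 kcal/mol, which counts as about the same. Within the same functional, in electronic energy in the gas phase, the change from B3LYP-D3(BJ)/def2-SVP to B3LYP-D3(BJ)/def2-TZVP//B3LYP-D3(BJ)/def2-SVP raises the barrier, counted from the reactant at its lowest located minimum, by 2.3 kcal/mol. Across to another functional, in electronic energy in the gas phase, the change from B3LYP-D3(BJ)/def2-SVP to M06-2X/6-311+G(d,p)//B3LYP-D3(BJ)/def2-SVP raises the barrier, counted from the reactant at its lowest located minimum, by 2.4 kcal/mol.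

The step closes with a reaction energy of -0.5 kcal/mol in electronic energy between the minima at the two ends of the path at ωB97M-V/def2-TZVP//B3LYP-D3(BJ)/def2-SVP in the gas phase. Beside it stands a reaction energy of -1.3 kcal/mol in electronic energy between the minima at the two ends of the path at B3LYP-D3(BJ)/def2-SVP in the gas phase. The calculation also has a reaction energy of 2.1 kcal/mol in electronic energy between the separate, relaxed molecules of the two sides at ωB97M-V/def2-TZVP//B3LYP-D3(BJ)/def2-SVP in the gas phase. For the reaction side, the blind forecast of 7.0 kcal/mol for the reaction energy in electronic energy between the separate, relaxed molecules of the two sides at ωB97M-V/def2-TZVP//B3LYP-D3(BJ)/def2-SVP in the gas phase came out 4.9 kcal/mol too high.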